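Two bonds have to break in `N#C[C:4]1=[C:5](C#N)[C@H:1]2[CH2:6][CH2:2][C@@H:10]1[CH:7]=[C:3]2c1ccoc1>>N#C[c:4]1[c:5](C#N)[cH:1][c:3](-c2ccoc2)[cH:7][cH:10]1.[CH2:6]=[CH2:2]`, C1-C6 and C10-C2, and the methylene carbons C6 and C2 leave as ethene, in which C2-C6 rises to a double bond. In the reactant, C1 and C10 each bear one hydrogen, and three links of two carbons run between them. One link is the pair C5 and C4, joined by a double bond, with C5 bonded to C1 and C4 bonded to C10; each of these two carbons carries a cyano group. Another link is the pair C3 and C7, also joined by a double bond, with C3 bonded to C1 and C7 bonded to C10. C3 carries a furan ring, and C7 carries a hydrogen. The remaining link is the saturated pair C6 and C2, the one that departs. The ring of C1, C5, C4, C10, C7 and C3 becomes a benzene ring, the new feature of the larger product, and C1 and C10 now each bear a hydrogen and two ring neighbours alone.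

The numbers of 34 reactions of our own computing, each, as drawn, a retro-Diels-Alder loss of an alkene from a bicyclooctadiene to an arene, stand together on a card (a summary in numbers, counted over reactions of one class) of this reaction's class; without exception they start from a bicyclooctadiene with cyano groups on both carbons of one double bond and a group on the other double bond. Electronic energies throughout, at ωB97M-V/def2-TZVP//B3LYP-D3(BJ)/def2-SVP in the gas phase; barriers are measured from the minimum at the reactant end of the path. Half of the card's barriers lie under 36.8 kcal/mol, half over it; the middle eight tenths reach from 36.2 kcal/mol to 37.2 kcal/mol. Estimating each member by the median of all the others gives a mean absolute error of 0.4 kcal/mol, and 100% of the members come out within two kcal/mol. Estimated from the other members alone, this reaction's barrier is 36.8 kcal/mol. Calculated, this reaction's barrier is 37.1 kcal/mol. Held against the range that eight in ten of the card's barriers fill, this barrier lies at its upper edge, within 0.1 kcal/mol of that end. The estimate is 0.3 kcal/mol too low; this miss is smaller than the card's mean error, 0.4 kcal/mol. Of the two breaking bonds the card counts, in each reaction, the shorter and the longer; at the saddle point, the shorter breaking bond (C1-C6 here): between 2.08 Å and 2.11 Å in eight of ten of the card's reactions, 2.10 Å by the card's estimate, 2.09 Å in the calculation; the longer breaking bond (C10-C2 here): between 2.12 Å and 2.16 Å in eight of ten of the card's reactions, 2.13 Å by the card's estimate, 2.15 Å in the calculation.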